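We put the step on the board with its labels: `O1C([C:4](=[CH2:8])[C@H](N1C)c1c2ccccc2ccc1)=O.C1CCCC[CH:1]1>>O=C1[C:4]([C@@H](c2cccc3c2cccc3)N(C)O1)[CH2:8][CH:1]1CCCCC1`. The one bond to make is C8-C1, and no bond breaks outright as drawn. C8-C4, a double bond on the left, drops to a single bond on the right.

In kind, the step is an addition of a carbon radical at the methylene end of an alkene that bears a carbonyl group.

What sits around these atoms? The substrate carries its alkene on a five-membered ring of nitrogen, oxygen and three carbons, with a methyl group on the nitrogen. C4 is bonded to the carbonyl carbon of that ring and to the ring carbon that holds the naphthyl group. C8 carries two hydrogens and nothing else. C1 is the radical carbon of the cyclohexyl radical, with one hydrogen and two ring neighbours. On the right, C4 is drawn as the radical carbon.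

So we have questions for the board. How close are C8 and C1 at the saddle point? How far has C8-C4 stretched there? The calculation places C8-C1 at 2.33 Å at the saddle point, and the alkene bond shows C8-C4 of length 1.35 Å at the transition state. Beside these we set C8-C4 at 1.32 Å at the reactant end of the path and C8-C4 at 1.48 Å at the product end of the path, along with C8-C1 measuring 1.55 Å at the product end of the path.

Now we turn to the energies. For these, gas-phase electronic energy is meant, counted from the complex of the two partners. The origin of both geometries and energies is a neural network potential, OrbMol v2.

How high is the climb? The calculation returns a barrier of 3.9 kcal/mol. And where does the step finish? We write down a -27.5 kcal/mol reaction energy between the two end minima. The start is one located arrangement of the partners, in one conformer, which need not be the lowest. The potential mimics ωB97M-V/def2-TZVPD.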